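`c1c2c(c[c:4]([nH]2)[C:6]([NH:2][c:5]2c(ccc[cH:1]2)O)=[O:3])cc(O)c1`

Around the bond C6-N2 sit the carbonyl oxygen O3 and C4 of an indole on the carbon side, with H2 and C5 of a hydroxyphenyl ring on the nitrogen side.

`c1c2c(c[c:4]([nH]2)[C:6]([NH:2][c:5]2c(ccc[cH:1]2)O)=[O:3])cc(O)c1`

The moving part is C6-N2. No bond forms or breaks: this is a turn around the bond from carbon to nitrogen in an N-aryl amide. The hydroxyl sits on a ring carbon bonded to C5. Both geometries and energies were produced by a neural network potential named OrbMol v2.

The forecaster read C6-N2 as the partial double bond of a secondary amide, where turning it broke the overlap between the nitrogen lone pair and the carbonyl. The start looked extra stable to the forecaster, with the ring almost in the amide plane and the ortho hydroxyl donating a hydrogen bond to O3. The end form put the hydroxyphenyl ring on the same side as C4, and the forecaster took that clash to force the ring out of plane and to lose the contact with O3, with only partial repayment from the phenol oxygen meeting the indole hydrogen or pi cloud. That argument placed the end uphill, part from the intrinsic preference of the amide and part from the lost hydrogen bond and the twist. For the barrier, the forecaster reasoned that the aryl group on nitrogen already competed for the lone pair and the indole was conjugated with the carbonyl, both cheapening the turn relative to a simple amide, while the lost hydrogen bond added some back. At the saddle, the forecaster pictured a pyramidal nitrogen with its lone pair decoupled and the axis stretching.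

Energies are gas-phase electronic energy, measured from the first minimum, where nothing else is named. The calculation finds a climb of 11.1 kcal/mol in electronic energy to the saddle point and a barrier of 11.0 kcal/mol in free energy at 298 K, Grimme's treatment of low modes. The path started from one starting conformer. On the barrier in electronic energy the forecaster said 17.0 kcal/mol, which is 5.9 kcal/mol too high. The profile also holds a return barrier of 8.6 kcal/mol in electronic energy. Counted from the start, the final form is 2.5 kcal/mol higher in electronic energy, and the free energy of the step at 298 K comes to 2.4 kcal/mol. For the end minus the start in electronic energy the forecast was 6.0 kcal/mol, 3.5 kcal/mol too high. The potential stands in for ωB97M-V with def2-TZVPD.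

Now the geometry. The side of O3 is held by C5 in the first minimum and by H2 in the second minimum. The torsion O3-C6-N2-H2 passes from about 165° in the first minimum to 67° at the transition state and to about 10° in the second minimum, and in the first minimum the torsion O3-C6-N2-C5 is about 0°, at the transition state -59°, in the second minimum about -155°. C6-N2 is 1.37 Å in the first minimum, 1.45 Å at the saddle point and 1.38 Å in the second minimum. The forecast of 1.43 Å for the axis at the transition state lay 0.02 Å too short. C6-C4 turns as well on the way. At the saddle point C6-C4 reads 1.46 Å; it is 1.48 Å in the first minimum and 1.48 Å in the second minimum. The total of the bond angles around N2 is 359° in the first minimum, about 335° in the transition structure and 359° in the second minimum. At the saddle point C5 and H2 straddle the carbonyl plane and lean toward O3. Just one of the two paths over the top was calculated. Turning to the hydroxyphenyl ring, at the saddle point the tilt about N2-C5, counted from flat, comes to about 40°; it is about 5° in the first minimum and about 25° in the second minimum.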